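Which bonds are made and broken in `C[C@@:8]1(c2ccco2)[CH:6]=[CH:4][C:9]1=O>>C/[C:8](c1ccco1)=[CH:6]/[CH:4]=[C:9]=O`, and what does the calculation say about this step and about a further one of its class?

C9-C8 has to break, and no two atoms that stand apart in the reactant have to be joined; C9-C4 rises to a double bond, C6-C8 rises to a double bond, and C4-C6 drops to a single bond. The step drawn here, read from left to right, is an electrocyclic ring opening of a cyclobutenone to a vinylketene. The reactant `C[C@@:8]1(c2ccco2)[CH:6]=[CH:4][C:9]1=O` is a ketone built on a four-membered carbon ring that holds one carbon-carbon double bond. In it, C9 is the carbonyl carbon, and C4 and C6 each carry one hydrogen. C8 is a stereocentre bearing a methyl group and a furan ring, the latter joined through the carbon next to the furan oxygen. The product `C/[C:8](=[CH:6]/[CH:4]=[C:9]=O)c1ccco1` is an open chain. Its C9 is the central carbon of the ketene unit, double-bonded to oxygen and to C4. As drawn, the methyl group on C8 stands trans to C4 across the C6-C8 double bond, and the furan ring stands cis to C4. The drawn stereocentre at C8 is gone on the product side.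

The geometries come from B3LYP-D3(BJ)/def2-SVP and stay the same at both levels; by reaction energy is meant the difference between the minima at the two ends of the path; all energies are electronic energies in the gas phase. This step's reaction energy reads -12.0 kcal/mol at B3LYP-D3(BJ)/def2-SVP and -12.8 kcal/mol at B3LYP-D3(BJ)/def2-TZVP: the reaction energy shifts by -0.8 kcal/mol. Over 127 counted steps of this class, shifts run from -2.2 kcal/mol to -1.0 kcal/mol in eight cases of ten, with a median of -1.7 kcal/mol; among those counted, this step lies over that span. With a further step of this class in hand, take 1.7 kcal/mol off its reaction energy at B3LYP-D3(BJ)/def2-SVP to estimate the one at B3LYP-D3(BJ)/def2-TZVP, allowing 0.7 kcal/mol, that span's farthest reach from its median; what the margin covers is the shift's spread among the counted steps, not the error of either level. This step by the rule: -12.0 kcal/mol less 1.7 kcal/mol comes to -13.7 kcal/mol; the calculation at B3LYP-D3(BJ)/def2-TZVP has -12.8 kcal/mol; the difference, 0.9 kcal/mol, is outside the margin. B3LYP-D3(BJ)/def2-TZVP puts this step's reaction energy too low: on the same geometries ωB97M-V/def2-TZVP gives -5.6 kcal/mol.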